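How far along its path does the saddle point of this step lie, and does that go with other steps of its kind?

Let us start with the bonds to be made and broken, which can be read from the reaction as drawn: `C[C:3]#[N+:5][O-:2].COC[C:7](C)=[S:4]>>COC[C@:7]1(C)[O:2][N:5]=[C:3](C)[S:4]1`. The step drawn here, read from left to right, is a 1,3-dipolar cycloaddition of a nitrile oxide to a thiocarbonyl group. Two bonds form, C3-S4 and O2-C7. No bond is drawn as broken. C3-N5 is drawn triple in the nitrile oxide and double in the product, S4-C7 drops to a single bond, and N5-O2 is drawn single on both sides.

Now take the molecules atom by atom. The nitrile oxide, `C[C:3]#[N+:5][O-:2]`, is a short chain: a methyl group sits on C3, C3 is joined to N5, and N5 is joined to O2, the end of the chain. N5 carries the formal positive charge and O2 the formal negative charge.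

The partner is `COC[C:7](C)=[S:4]`. Its C7 holds the double bond to S4, a methyl group and a methoxymethyl group. That group is attached to C7 through its methylene carbon, so its ether oxygen stands one carbon away from C7, and no bond to that oxygen changes in this step. S4 is bonded to C7 alone, and this molecule carries no formal charges.

Next, join the two. C3 meets S4, and O2 meets C7. The nitrile oxide brings three atoms, C3, N5 and O2, and the thiocarbonyl group brings two, S4 and C7.

In the product, `COC[C@:7]1(C)[O:2][N:5]=[C:3](C)[S:4]1`, these atoms make a ring of five atoms, running from C7 to O2, N5, C3 and S4 and back to C7. C3 still bears its methyl group, and it is now bonded to S4 as well as N5. N5 and O2 no longer carry formal charges. C7 now has four different neighbours, namely O2, S4, the methyl group and the methylene carbon, and it is drawn as a stereocentre.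

At the saddle point, the reacting atoms C3, S4, C7, O2 and N5 form a ring of five atoms.

How far a bond has come means the share that it has made of its change in Wiberg bond order between the path's two ends; energies are electronic, at B3LYP-D3(BJ)/def2-SVP, in the gas phase, counted from the complex of the two partners. 8.1 kcal/mol is the barrier, -32.0 kcal/mol the reaction energy. The saddle point has C3-S4 at 2.49 Å (bond order 0.25) and O2-C7 at 2.28 Å (bond order 0.22). There the two forming bonds have come 24% of their way on the mean; in its class, 64 steps computed alike, the median is 23% and eight of ten lie between 18% and 24%: this step lies at the upper edge of that span, within a point of its end. Up to a reaction energy of -35.4 kcal/mol, their median, these steps make up the more downhill half, with saddle points at a median of 20%; the other half at 24%: in this class the bonds have come less far at the saddle points of the more downhill steps; this step is of the less downhill half. Three classes computed alike, in the order of their median reaction energies, each with that median and with the median of how far the bonds have come at its saddle points: this step's own class, 64 steps: -35.4 kcal/mol, 23%; 675 steps of the kind a 1,3-dipolar cycloaddition of a diazo compound to an alkene: -23.3 kcal/mol, 34%; 307 steps of the kind a loss of carbon monoxide from a furan-2,3-dione to an alpha-oxoketene: +19.0 kcal/mol, 68%. Within 5 points of the median of this step's class: there lie eight of ten or more of its steps, and so much a next step of the class has to allow for; less far the more downhill that next step is. For steps of this kind the more reliable ωB97M-V/def2-TZVP puts the reaction energy about 10 kcal/mol lower than B3LYP-D3(BJ)/def2-SVP does, which would make it about -42 kcal/mol for this step. At ωB97M-V/def2-TZVP the median reaction energy for this step's class would be about -45 kcal/mol in place of -35.4 kcal/mol. At ωB97M-V/def2-TZVP the median reaction energy for the 1,3-dipolar cycloaddition of a diazo compound to an alkene would be about -31 kcal/mol in place of -23.3 kcal/mol.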